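A: On seeing `CC(=O)C(C)CN`, the forecaster thought of a four-centre fragmentation. The products are `CC=O` and `C=CCN`, and the labelled reaction is `C[C:3](=O)[CH:4](CN)[CH3:2]>>C[CH:3]=O.NC[CH:4]=[CH2:2]`.

B: Which bonds change, as drawn?

A: C2-H2 breaks and C4-C3 breaks. C3-H2 forms. The reacting atoms C2, C4, C3 and H2 make a ring of four atoms at the transition state.

B: What did the forecaster make of that ring?

A: The forecaster reasoned that a hydrogen bridging two carbons in so small a ring would have badly bent transfer angles. It thought that the electrons would have to reorganise in an unfavourable manner. The forecaster concluded that the barrier should be very large, well above what a six-centre hydrogen transfer would ask.

B: Did it count on help from the substituents?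

A: The forecaster judged that the aminomethyl group and the carbonyl oxygen would ease the ring only weakly. It expected nothing in the molecule to reduce the cost of the four-centre arrangement.

B: And the position of the transition state?

A: The forecaster argued that the product side should lie above the reactant. It reasoned that two strong single bonds would be traded for a pi bond and an aldehyde bond to hydrogen. The forecaster inferred that the transition state should therefore look like the products. It expected the old bond to H2 to be clearly stretched, and it expected the new bond to H2 to be still long.

B: Then geometry comes next. What does the saddle point look like?

A: The calculation gives C3-H2 at 1.26 Å and C2-H2 at 1.54 Å and C4-C3 at 1.85 Å at the transition state. On the two bonds to hydrogen, C3-H2 at the transition state, 1.26 Å, is shorter than C2-H2, 1.54 Å.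

B: Distances are one gauge. How are bond orders defined in this case?

A: Here by bond order is meant the Wiberg bond order in the IAO basis, by charge the IAO charge, at B3LYP-D3(BJ)/def2-SVP on the data set's geometries. On that gauge the calculation gives C3-H2 with a bond order of 0.56 at the transition state and C2-H2 with a bond order of 0.29. The carbon-carbon bond of the ring appears as C4-C3 with a bond order of 0.56, and its neighbour as C4-C2 with a bond order of 1.20.

B: How far has each bond come?

A: For the hydrogen, C3-H2 has made 62% of its change in bond order, and C2-H2 has made 70% of its change in bond order. For the carbon skeleton, C4-C3 has made 42% of its change in bond order. As an overall figure, on average the three forming and breaking bonds stand at 58% of their change in bond order.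

B: How does the carbon-carbon bond stand beside the two bonds to hydrogen?

A: At the transition state, C4-C3 is less advanced than C3-H2, and at the transition state, C4-C3 is less advanced than C2-H2.

B: Now the energies. On what footing are they given?

A: For this text, barriers are counted from the reactant as the data set optimised it on its own; unless something else is named they are given in electronic energy, in the gas phase, at B3LYP-D3/TZVP. The energies are the RGD1 data set's own, at B3LYP-D3/TZVP; the set assigned the saddle point to this reaction with a trained classifier and reports no path followed from it at a DFT level; bond orders and charges are ours, at B3LYP-D3(BJ)/def2-SVP on the data set's geometries.

B: How high is the saddle point?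

A: The calculation gives a barrier of 81.9 kcal/mol in electronic energy at B3LYP-D3/TZVP in the gas phase (above the reactant as the data set optimised it on its own).

B: And the two sides against each other?

A: The calculation gives a reaction energy of 28.7 kcal/mol in electronic energy at B3LYP-D3/TZVP in the gas phase (between the molecules of the two sides, each as the data set optimised it on its own). For the back reaction it gives a reverse barrier of 53.2 kcal/mol in electronic energy at B3LYP-D3/TZVP in the gas phase (above the separate products, each as the data set optimised it on its own).

B: Take the guesses one by one. The barrier?

A: On the height, the blind forecast of 78.0 kcal/mol for the barrier in electronic energy at B3LYP-D3/TZVP in the gas phase (above the reactant as the data set optimised it on its own) came out 3.9 kcal/mol too low.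

B: The new bond to hydrogen?

A: On its length, the blind forecast of 1.45 Å for C3-H2 at the transition state came out 0.19 Å too long.

B: The old one?

A: There the forecast of 1.38 Å for C2-H2 came out 0.16 Å too short.

B: And the position?

A: On that point, the blind forecast that the transition state would be late does not hold: the transition state is central.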